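In `CC(C)/[CH:6]=[CH:2]/[CH2:8][N+:1](C)(C)[O-:7]>>CC(C)[C@H:6]([CH:2]=[CH2:8])[O:7][N:1](C)C`, the bond C6-O7 has to be made and the bond C8-N1 has to be broken. The step drawn here, read from left to right, is a [2,3]-Meisenheimer rearrangement of an allylic amine oxide. The reactant is an open-chain molecule. Its nitrogen N1 carries a formal positive charge and four substituents: two methyl groups, the methylene carbon C8 and the oxygen O7, which carries a formal negative charge. C8 bears two hydrogens and is bonded to C2. C2 bears one hydrogen and is joined by a double bond, drawn trans, to C6. C6 bears one hydrogen and the isopropyl group. The chain O7, N1, C8, C2, C6 links the two atoms of the new bond, and its five atoms are the reacting atoms of the drawing. Along the allyl unit, C6-C2 drops to a single bond and C2-C8 rises to a double bond. In the product `[CH2:8]=[CH:2][C@H:6]([O:7][N:1](C)C)C(C)C`, N1 and O7 are formally neutral, O7 links C6 to N1, and C8 is the methylene end of a vinyl group on C6. C6 is now a stereocentre, drawn with one configuration, and bears hydrogen, the isopropyl group, O7 and C2. Both barriers start from the reactant at its lowest located minimum; B3LYP-D3(BJ)/def2-SVP is the level of geometries, harmonic frequencies and energies alike; the gas is ideal, 1 atm, 298.15 K; in this class one molecule passes through the saddle point. To the electronic barrier are added the changes in zero-point energy and thermal enthalpy and the entropy term, which is minus the temperature times the change in entropy. The electronic barrier of this step, 9.9 kcal/mol, becomes 9.4 kcal/mol in free energy: the correction amounts to -0.5 kcal/mol. Counted over 91 of the class's steps, the correction has a median of -1.2 kcal/mol; the middle four fifths reach from -2.1 kcal/mol to -0.3 kcal/mol; the step told here lies inside that range. An estimate for a further step of the class: its electronic barrier with 1.2 kcal/mol taken off, give or take 0.9 kcal/mol; at least four counted steps in five bear that out. The rule's answer for this step is 8.7 kcal/mol, the calculated barrier 9.4 kcal/mol; they part by 0.7 kcal/mol: inside the margin. B3LYP-D3(BJ)/def2-SVP puts this step's electronic barrier too low: on the same geometries ωB97M-V/def2-TZVP gives 21.2 kcal/mol.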